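Notes to self on the four-membered ring with the methoxy group. Start at the reactant end of the path, where every bond stands as drawn on the left here: `CO[C@@H:2]1[C:3](=O)[CH:6]=[C:1]1c1ccc(Br)cc1>>CO/[CH:2]=[C:1](/c1ccc(Br)cc1)[CH:6]=[C:3]=O`.

The step drawn here, read from left to right, is an electrocyclic ring opening of a cyclobutenone to a vinylketene.

Read the left side atom by atom. The ring has four carbons: C1, C2, C3 and C6. C2 carries the methoxy group and one hydrogen, and it is the stereocentre of the molecule. C3 is the carbonyl carbon. C6 carries one hydrogen and is double-bonded to C1, and C1 carries the bromophenyl group. So the ring holds one carbon-carbon double bond, C6-C1, and three single bonds: C1-C2, C3-C2 and C3-C6.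

Now the right side. The ring is gone, and C3 and C2 share no bond there: C3-C2 breaks. It is the one bond on the list that breaks, and no bond forms between atoms that were apart. C3-C6 rises to a double bond, which leaves C3 with two double bonds, one to its oxygen and one to C6: that is the ketene end. C1-C2 rises to a double bond. C6-C1 drops to a single bond. The methoxy group stays on C2 and the bromophenyl group stays on C1, and the open chain runs C2, C1, C6, C3, then the oxygen. C2 is no longer a stereocentre on this side.

Four bonds to keep in view, then, and the drawing leaves the path itself open. How high is the climb? Where along the path does the transition state lie? How many stages does the change of the bonds take?

For the numbers, two conventions. Unless something else is named, an energy here is an electronic energy at B3LYP-D3(BJ)/def2-SVP in the gas phase, and a barrier is counted from the minimum at the reactant end of the path. By bond order is meant the Wiberg bond order in the IAO basis.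

The bond to watch is C3-C2, the one that breaks. How long is it on the climb, and what bond order does it still have? 27% into the stretch of the path in which the bonds change, the electronic energy at B3LYP-D3(BJ)/def2-SVP in the gas phase stands at 26.2 kcal/mol above the minimum at the reactant end of the path; C3-C2 is 1.89 Å long (bond order 0.67).

Next, look for the top of the climb. The transition state lies at 50% of the stretch of the path in which the bonds change. Judged by how far the bond changes have come, the transition state is central. For the climb to this saddle point the calculation has a 33.2 kcal/mol barrier in electronic energy above the minimum at the reactant end of the path at B3LYP-D3(BJ)/def2-SVP in the gas phase, next to a 37.3 kcal/mol barrier in electronic energy above the minimum at the reactant end of the path at ωB97M-V/def2-TZVP//B3LYP-D3(BJ)/def2-SVP in the gas phase.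

Now the question of stages. Along the path the bonds change in one stage. Tracking the breaking bond alone, C3-C2 reaches half of its change at 45% of the stretch of the path in which the bonds change.

Past the saddle point, look again at the same bond and at the energy. 74% into the stretch of the path in which the bonds change, the electronic energy at B3LYP-D3(BJ)/def2-SVP in the gas phase stands at 27.6 kcal/mol above the minimum at the reactant end of the path; C3-C2 is 2.33 Å long (bond order 0.18). The point at 74% of that stretch is not the path's end: its energy stands 25.7 kcal/mol above the minimum at the product end of the path. The step comes with a 1.9 kcal/mol reaction energy in electronic energy between the minima at the two ends of the path at B3LYP-D3(BJ)/def2-SVP in the gas phase.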